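The nitrone `C/[N+:6]([O-:8])=[CH:1]/c1ccccc1F` carries a methyl group on N6, O8 on the same nitrogen, and a fluorophenyl ring on C1, with the fluorine on the ring position next to the carbon bonded to C1. The alkyne `COC[C:5]#[CH:9]` is terminal: C5 bears a methoxymethyl group and C9 bears a hydrogen. C1 and O8 are the two ends of the nitrone that can take up the alkyne, and the alkyne can meet them in two orientations. Two bonds form on each path. In `C/[N+:6]([O-:8])=[CH:1]/c1ccccc1F.COC[C:5]#[CH:9]>>COC[C:5]1=[CH:9][C@H:1](c2ccccc2F)[N:6](C)[O:8]1`, C1 is joined to C9 and O8 to C5, giving `COC[C:5]1=[CH:9][C@H:1](c2ccccc2F)[N:6](C)[O:8]1`, with the methoxymethyl chain on the ring carbon bonded to O8. In `C/[N+:6]([O-:8])=[CH:1]/c1ccccc1F.COC[C:5]#[CH:9]>>COC[C:5]1=[CH:9][O:8][N:6](C)[C@H:1]1c1ccccc1F`, C1 is joined to C5 and O8 to C9, giving `COC[C:5]1=[CH:9][O:8][N:6](C)[C@H:1]1c1ccccc1F`, with the chain on the ring carbon bonded to C1. Each product is a five-membered ring holding N6 and O8 side by side and a double bond between C5 and C9, and in each C1-N6 drops to a single bond.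

The forecaster reasoned that joining C1 to C9 would keep the aryl ring away from the methoxymethyl chain, and that joining C1 to C5 would push the two groups together across the new bond. The forecaster assumed that the chain would act like an ordinary alkyl substituent with a weak inductive pull. The forecaster argued that C9 would be the end to bond best to the electrophilic C1, and that the nucleophilic O8 would prefer C5. The forecaster expected that the substituted carbon at oxygen path would have the lower barrier. The forecaster judged that the small and weakly polar substituent would keep the gap between the two barriers from growing large.

Unless something else is named, barriers are counted from the separated molecules and given in electronic energy, in the gas phase, at ωB97M-V/def2-TZVP//B3LYP-D3(BJ)/def2-SVP. The blind forecast that the substituted carbon at oxygen path would have the lower barrier holds: the barrier in electronic energy above the separated molecules at ωB97M-V/def2-TZVP//B3LYP-D3(BJ)/def2-SVP in the gas phase on the substituted carbon at carbon path, 14.1 kcal/mol, is higher than that on the substituted carbon at oxygen path, 12.9 kcal/mol. As to the size of the separation, the blind forecast of 2.5 kcal/mol for the gap by which the substituted carbon at oxygen path would lie below the other, both barriers taken in electronic energy above the separated molecules at ωB97M-V/def2-TZVP//B3LYP-D3(BJ)/def2-SVP in the gas phase, came out 1.3 kcal/mol too large, which counts as a hit. Side by side, the barrier in electronic energy above the separated molecules at ωB97M-V/def2-TZVP//B3LYP-D3(BJ)/def2-SVP in the gas phase of the substituted carbon at oxygen path lies 1.2 kcal/mol below that of the substituted carbon at carbon path, and the substituted carbon at oxygen path is favoured over the substituted carbon at carbon path, of the paths computed. Among the products of the two paths, the reaction energy in electronic energy between the separate, relaxed molecules of the two sides at ωB97M-V/def2-TZVP//B3LYP-D3(BJ)/def2-SVP in the gas phase on the substituted carbon at oxygen path, -49.3 kcal/mol, is lower than that on the substituted carbon at carbon path, -48.2 kcal/mol.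

The structures of the two saddle points come next, and for these by bond order is meant the Wiberg bond order in the IAO basis, by charge the IAO charge, at B3LYP-D3(BJ)/def2-SVP. At the transition state the reacting atoms form a ring of five atoms on either path, and the transition state is early in both paths. The two new bonds can be followed one path at a time. C1-C9 has made 36% of its change in bond order at the transition state of the substituted carbon at oxygen path, and O8-C5 has made 30% of its change in bond order. C1-C5 has made 32% of its change in bond order at the transition state of the substituted carbon at carbon path, and O8-C9 has made 34% of its change in bond order. O8-C9 and C1-C5 are about equally far along at the transition state of the substituted carbon at carbon path.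

The charges on the reacting atoms can be set beside each other as well. At the nitrone carbon, the charge on C1 at the transition state of the substituted carbon at carbon path, -0.04 e, and that at the transition state of the substituted carbon at oxygen path, -0.03 e, are about the same. At the nitrone oxygen, the charge on O8 at the transition state of the substituted carbon at carbon path, -0.41 e, is more positive than that at the transition state of the substituted carbon at oxygen path, -0.44 e. The alkyne ends come out as C5 with a charge of 0.01 e at the transition state of the substituted carbon at oxygen path and C9 with a charge of -0.27 e. Their counterparts are C5 with a charge of -0.11 e at the transition state of the substituted carbon at carbon path and C9 with a charge of -0.15 e. One further pair of barriers remains: the barrier in electronic energy above the separated molecules at B3LYP-D3(BJ)/def2-SVP in the gas phase on the substituted carbon at carbon path, 9.5 kcal/mol, and that on the substituted carbon at oxygen path, 9.1 kcal/mol, are about the same.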